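Before any number is quoted, what do the drawn structures say? The reactant `CNC(=O)/[CH:8]=[CH:5]/[O:2][CH2:4]/[CH:6]=[CH:9]\C` is an open chain. O2 joins two unsaturated arms. On one side O2 is bonded to C5, which is double-bonded to C8, and C8 carries the methylamide carbonyl group. On the other side O2 is bonded to the methylene C4, then comes C6, double-bonded to C9, and C9 carries a methyl group. In the product `CNC(=O)[C@H:8]([C@H:9](C)[CH:6]=[CH2:4])[CH:5]=[O:2]` C8 and C9 are neighbours, each with four different attachments, C5 belongs to an aldehyde group and C4 is a terminal methylene end.

Which bonds have to change? C8-C9 forms and O2-C4 breaks. C5-O2 rises to a double bond, and so does C4-C6. C8-C5 drops to a single bond, and so does C6-C9. At the transition state the reacting atoms form a ring of six atoms, in a chair shape.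

How high is the climb to that saddle point? The question has no answer until it is settled what is counted, and from where. The convention is this: barriers are counted from the reactant at its lowest located minimum; unless something else is named they are given in electronic energy, in the gas phase, at ωB97M-V/def2-TZVP//B3LYP-D3(BJ)/def2-SVP. For this rearrangement the calculation then finds a 31.9 kcal/mol barrier in electronic energy above the reactant at its lowest located minimum at ωB97M-V/def2-TZVP//B3LYP-D3(BJ)/def2-SVP in the gas phase.

Is that the one number this saddle point can carry? What do other levels give on the very same geometries? Side by side, keeping the structures of the saddle point and of the minima on both sides as B3LYP-D3(BJ)/def2-SVP gave them, the barrier in electronic energy above the reactant at its lowest located minimum in the gas phase is 25.6 kcal/mol at B3LYP-D3(BJ)/def2-SVP, 30.0 kcal/mol at B3LYP/6-31G(d), 33.0 kcal/mol at M06-2X/6-31G(d), 32.5 kcal/mol at ωB97X-D/def2-TZVP and 31.9 kcal/mol at ωB97M-V/def2-TZVP.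

How does each level stand against the one that produced the geometry? To begin, set against B3LYP-D3(BJ)/def2-SVP, B3LYP/6-31G(d)//B3LYP-D3(BJ)/def2-SVP raises the barrier, counted from the reactant at its lowest located minimum, by 4.5 kcal/mol, both in electronic energy in the gas phase. Next, set against B3LYP-D3(BJ)/def2-SVP, M06-2X/6-31G(d)//B3LYP-D3(BJ)/def2-SVP raises the barrier, counted from the reactant at its lowest located minimum, by 7.4 kcal/mol, both in electronic energy in the gas phase. Then, set against B3LYP-D3(BJ)/def2-SVP, ωB97X-D/def2-TZVP//B3LYP-D3(BJ)/def2-SVP raises the barrier, counted from the reactant at its lowest located minimum, by 7.0 kcal/mol, both in electronic energy in the gas phase.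

What does a surrounding medium do to the barrier? For toluene there are two continuum descriptions. With one of them, going from the gas phase to a conductor-like polarizable continuum model of toluene at B3LYP-D3(BJ)/def2-SVP, in electronic energy, moves the barrier, counted from the reactant at its lowest located minimum, by 0.2 kcal/mol, which counts as about the same. With the other, going from the gas phase to the SMD (solvation model based on density) continuum model of toluene at B3LYP-D3(BJ)/def2-SVP, in electronic energy, moves the barrier, counted from the reactant at its lowest located minimum, by 0.4 kcal/mol, which counts as about the same. And acetonitrile? Here going from the gas phase to a conductor-like polarizable continuum model of acetonitrile at B3LYP-D3(BJ)/def2-SVP, in electronic energy, moves the barrier, counted from the reactant at its lowest located minimum, by 0.4 kcal/mol, which counts as about the same. Finally, going from the gas phase to the SMD (solvation model based on density) continuum model of acetonitrile at B3LYP-D3(BJ)/def2-SVP, in electronic energy, moves the barrier, counted from the reactant at its lowest located minimum, by 0.2 kcal/mol, which counts as about the same.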